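Let us start with what the forecaster has on the board: the two structures, the bonds that change, the level and the medium, and no number of the calculation. We write the step out: `CSc1ccc([N:4]=[N+:8]=[N-:7])cc1.O=C[CH:3]=[CH2:6]>>CSc1ccc([N:4]2[N:8]=[N:7][C@H:3](C=O)[CH2:6]2)cc1`. As drawn, from left to right, this step is a 1,3-dipolar cycloaddition of an azide to an alkene. Partner A is `CSc1ccc([N:4]=[N+:8]=[N-:7])cc1`, which bears N4, N7 and N8, and partner B is `[CH2:6]=[CH:3]C=O`, which bears C3 and C6.

Look at the atoms. In the azide N4 is bonded to the aryl ring, N8 stands in the middle and N7 is the terminal nitrogen. In the alkene C3 carries the formyl group and C6 is the methylene end. Two bonds form, N4-C6 and N7-C3, and the product has a ring of five atoms: N4, N8, N7, C3 and C6.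

From the structures the forecaster reasoned that the formyl group would lower the empty orbital of the alkene. It reasoned that the filled orbital of the azide would then carry the main interaction. The thioether on the aryl ring should raise that filled orbital somewhat and ease the climb slightly. Counting from the complex of the two partners should add to the climb. The forecaster argued that the orbital match at N7-C3 would be poor, so that bond should lag. The N4-C6 bond at the unsubstituted carbon should be the shorter and more advanced one. The forecaster pictured both bonds as stretched and the ring as only partly formed, and it concluded that the transition state would be central.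

Now we turn to the calculation, and to the geometry of the saddle point. The optimised structure has N4-C6 at 2.03 Å at the transition state. The forecast of 2.10 Å for N4-C6 was 0.07 Å too long, which counts as a hit. Across the ring we find N7-C3 at 2.25 Å. The forecast of 2.35 Å for N7-C3 was 0.10 Å too long, which counts as a hit. For comparison, the closed ring has N4-C6 at 1.46 Å at the product end of the path and N7-C3 at 1.49 Å.

How far have the bonds come? The bond orders are of Wiberg's kind, in the IAO basis and the charges are IAO charges, at B3LYP-D3(BJ)/def2-SVP. The two forming bonds appear as N4-C6 with a bond order of 0.40 at the transition state and N7-C3 with a bond order of 0.30. Among the bonds already present in the partners we find N4-N8 with a bond order of 1.39, C6-C3 with a bond order of 1.48 and N8-N7 with a bond order of 2.13. N4-C6 has covered 41% of the way to its product bond order, and N7-C3 has covered 31% of the way to its product bond order. On average the two forming bonds stand at 36% of their change in bond order. Along the path the bonds change in one stage. The blind forecast that the transition state would be central does not hold: the transition state is early.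

Now the energy. The level is ωB97M-V/def2-TZVP//B3LYP-D3(BJ)/def2-SVP in the gas phase and the energies are given in free energy (harmonic, 1 M), unless something else is named; a barrier is counted from the complex of the two partners. What does the distortion of each partner cost? The electronic distortion energy of partner A at B3LYP-D3(BJ)/def2-SVP in the gas phase, 19.2 kcal/mol, is larger than that of partner B, 7.3 kcal/mol. Next comes an electronic interaction energy of -16.1 kcal/mol between the two distorted partners at the transition state at B3LYP-D3(BJ)/def2-SVP in the gas phase. Over the whole step the calculation arrives at a -18.5 kcal/mol reaction energy in free energy (harmonic, 1 M) between the minima at the two ends of the path at ωB97M-V/def2-TZVP//B3LYP-D3(BJ)/def2-SVP in the gas phase. And how high is the climb itself? Keeping the structures of the saddle point and of the minima on both sides as B3LYP-D3(BJ)/def2-SVP gave them, the barrier in free energy (harmonic, 1 M) above the complex of the two partners in the gas phase is 18.7 kcal/mol at B3LYP-D3(BJ)/def2-SVP, 20.1 kcal/mol at B3LYP-D3(BJ)/def2-TZVP, 22.2 kcal/mol at ωB97X-D/6-311+G(d,p), 23.6 kcal/mol at ωB97X-D/def2-TZVP and 22.2 kcal/mol at ωB97M-V/def2-TZVP. The blind forecast of 22.5 kcal/mol for the barrier in free energy (harmonic, 1 M) above the complex of the two partners at ωB97M-V/def2-TZVP//B3LYP-D3(BJ)/def2-SVP in the gas phase was 0.3 kcal/mol too high, which counts as a hit.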